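`[CH2:5]=[NH+:3][CH2-:8].C[C:2](CC#N)=[CH2:9]>>C[C@@:2]1(CC#N)[CH2:8][NH:3][CH2:5][CH2:9]1`

`[CH2:5]=[NH+:3][CH2-:8].C[C:2](C(F)F)=[CH2:9]>>C[C@:2]1(C(F)F)[CH2:8][NH:3][CH2:5][CH2:9]1`

The pair shown is made of two reactions of a single class: each time, from left to right as drawn, a 1,3-dipolar cycloaddition of an azomethine ylide to an alkene.

Same in the cyanomethyl member and the difluoromethyl member: the left-hand side holds the azomethine ylide, with C5 double-bonded to N3, a positive formal charge on N3 and a negative one on C8. Beside it stands an alkene, its double bond between C2 and C9, with a methyl group on C2. The right-hand side of each is one neutral molecule with a ring of five atoms: C2, C8, N3, C5, C9. New on the right in both: C5-C9 and C8-C2. C5-N3 drops to a single bond, and C9-C2 drops to a single bond; the two formal charges are gone. The changed group is a cyanomethyl group in the cyanomethyl member and a difluoromethyl group in the difluoromethyl member. C2 carries it on each side, as an alkene carbon on the left and a ring carbon on the right; the group stands directly on this atom, whose bonds change.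

At neither level is a structure relaxed again: reactants and products stand as optimised at B3LYP-D3(BJ)/def2-SVP; right-hand side less left-hand side, taken between the separate, relaxed molecules of the two sides: that is either member's reaction energy; lower means further towards the negative; at 1.0 kcal/mol or less apart, two reaction energies are too close to call; the four reaction energies are electronic energies, computed for the gas phase.

For the reaction energy at B3LYP-D3(BJ)/def2-SVP the calculation returns -66.7 kcal/mol for the cyanomethyl member and -68.2 kcal/mol for the difluoromethyl member; the two differ by 1.5 kcal/mol, with the difluoromethyl member the lower.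

The reaction energies at B3LYP-D3(BJ)/def2-TZVP are -60.8 kcal/mol (the cyanomethyl member) and -61.2 kcal/mol (the difluoromethyl member); the two differ by 0.4 kcal/mol: too close to call.

Run the difluoromethyl member's reaction forwards and the cyanomethyl member's backwards, on paper: the energy of that exchange is the difluoromethyl member's reaction energy less the cyanomethyl member's.

On going from B3LYP-D3(BJ)/def2-SVP to B3LYP-D3(BJ)/def2-TZVP the reaction energy of the cyanomethyl member shifts by +5.9 kcal/mol, the one of the difluoromethyl member by +7.0 kcal/mol; the difference between the two changes by 1.1 kcal/mol, from -1.5 kcal/mol to -0.4 kcal/mol.

For 603 counted pairs from 487 reactions of the class, a pair's difference changes by a median of 0.5 kcal/mol, against 6.9 kcal/mol for a reaction energy alone, both as sizes; in eight pairs out of ten the change is 1.1 kcal/mol or less; a lower member can be named at B3LYP-D3(BJ)/def2-SVP in 488 pairs: at B3LYP-D3(BJ)/def2-TZVP the same member is lower in 441, the other in none, and the call is too close in 47; this pair was itself counted for the class.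

Given a further pair from this class, no correction is applied: the difference at B3LYP-D3(BJ)/def2-SVP is taken over at B3LYP-D3(BJ)/def2-TZVP, and eight times out of ten that misses by 1.1 kcal/mol or less; in 441 of the 488 ranked pairs the lower member stays the same; single reaction energies are shifted at least twice as much, 6.9 kcal/mol against 0.5 kcal/mol in the median; the 1.1 kcal/mol reflects how the differences scatter, not how accurate either level is.

The rule, applied to this pair, misses by 1.1 kcal/mol, within the 1.1 kcal/mol allowed; at B3LYP-D3(BJ)/def2-SVP the lower reaction energy belongs to the difluoromethyl member; at B3LYP-D3(BJ)/def2-TZVP the call is too close.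

How often such an estimate holds was counted on some computed cases of the class; for further cases it may hold less often.

B3LYP-D3(BJ)/def2-TZVP puts the reaction energies too high: on the same geometries ωB97M-V/def2-TZVP gives -73.4 kcal/mol for the cyanomethyl member and -74.5 kcal/mol for the difluoromethyl member.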